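Look at the groups on the reacting atoms as drawn in `CCO[C@:6]1(C)[CH:5]=[CH:2][CH2:4]1>>CCO/[C:6](C)=[CH:5]\[CH:2]=[CH2:4]`. Start at C6: what does it carry? It carries an ethoxy group, bound through its oxygen, and a methyl group, and these two are the only substituents on the ring. C6 has four different partners, the oxygen, the methyl carbon, C5 and C4, and the drawing marks it as a stereocentre. Next to it stands C5, a ring carbon with one hydrogen, and next to that stands C2, again with one hydrogen. C4 is a methylene carbon with two hydrogens, bonded to C2 and to C6. The reactant therefore holds a ring of four carbons, with one double bond in it, C5-C2.

The step drawn here, read from left to right, is an electrocyclic ring opening of a cyclobutene.

What has to happen at these four atoms? Take the bond that goes: C6-C4 breaks, and it is the one bond of the drawing that is lost outright. Which bonds change their order? C6-C5 rises to a double bond. C2-C4 rises to a double bond. C5-C2 drops to a single bond. Does any new bond form between atoms that were apart on the left? None does: the four carbons stay in one chain, in the order C6, C5, C2, C4. Does any atom change its partner outside that chain? Again none does: the hydrogens keep their carbons, and reactant and product are isomers.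

What do you have on the right, then? You have an open chain with two carbon-carbon double bonds, C6-C5 and C2-C4, joined by the single bond C5-C2. Where have the groups gone? The ethoxy and methyl groups stay on C6, which is now one end of the chain and a doubly bonded carbon. C5 and C2 each keep their one hydrogen. C4 is now a methylene end. Read along the chain and you see two different ends: C6 carries the ethoxy and methyl groups, and C4 carries hydrogens alone. The bond that breaks is the one that joined those two ends.

Energies are electronic, at B3LYP-D3(BJ)/def2-SVP in the gas phase, counted from the minimum at the reactant end of the path; how far a bond has come means the share made of its change in Wiberg bond order between the path's two ends. 40.8 kcal/mol up to the saddle point, -15.7 kcal/mol from end to end of the path. At the saddle point C6-C4 measures 2.20 Å (bond order 0.55). The 210 steps of its class, computed alike, have a median of 45% for how far the breaking bond has come at the saddle point, and eight of ten lie between 41% and 49%; here it is 48%: this step lies at the upper edge of that span, within a point of its end. Halved at the median of their reaction energies, -9.5 kcal/mol, these steps show a median of 46% at the saddle points of the more downhill half and of 43% in the other half: 3 points apart, the more downhill half the further along, but step by step no tie bears it out (a correlation of +0.08 between reaction energy and progress): in this class the two halves do not part clearly; this step is of the more downhill half. Its class beside two others computed alike, in the order of their median reaction energies; each gives that median and the median of how far the bonds have come at the saddle points: 405 steps of the kind a 1,3-dipolar cycloaddition of a sulfine (a thiocarbonyl oxide) to an alkyne: -57.5 kcal/mol, 30%; 36 steps of the kind a transfer of two hydrogens from an amine borane to an imine: -19.1 kcal/mol, 38%; this step's own class, 210 steps: -9.5 kcal/mol, 45%. Within 4 points of the median of this step's class: there lie eight of ten or more of its steps, and so much a next step of the class has to allow for. At the more reliable ωB97M-V/def2-TZVP the median reaction energy for the 1,3-dipolar cycloaddition of a sulfine to an alkyne would be about -50 kcal/mol in place of -57.5 kcal/mol.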